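Two bonds have to form in `CC[N+:4](=[CH2:2])[O-:9].COC(=O)[C:1](C(F)(F)F)=[O:6]>>CC[N:4]1[CH2:2][O:6][C@@:1](C(=O)OC)(C(F)(F)F)[O:9]1`, C2-O6 and O9-C1. No bond breaks outright; C2-N4 drops to a single bond, and O6-C1 drops to a single bond.

As drawn, from left to right, this step is a 1,3-dipolar cycloaddition of a nitrone to a carbonyl group.

Partner A is `[CH2:2]=[N+:4]([O-:9])CC`, which bears C2, N4 and O9, and partner B is `COC(=O)[C:1](=[O:6])C(F)(F)F`, which bears C1 and O6. Which groups sit on the reacting atoms? In partner A, N4 carries an ethyl group and the formal positive charge, O9 carries the formal negative charge, and C2 is a methylene end. In partner B, C1 carries the ester group and the trifluoromethyl group, next to its double bond to O6. C2 joins O6 and O9 joins C1, so a ring closes through N4. The product, `CCN1CO[C@@](C(=O)OC)(C(F)(F)F)O1`, holds a five-membered ring.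

Do the two new bonds arise over one saddle point, or does an intermediate lie between the two ends? The path has a single stage.

How long are the new bonds at that saddle point? The optimised structure, endo and with the ester carbonyl group s-cis to the reacting O6-C1 double bond, has lengths of 1.95 Å for C2-O6 and 1.75 Å for O9-C1 at the transition state. The ring of the product has C2-O6 measuring 1.44 Å at the product end of the path and O9-C1 measuring 1.44 Å.

How far has each bond come on the way? By bond order is meant the Wiberg bond order in the IAO basis, by charge the IAO charge, at B3LYP-D3(BJ)/def2-SVP. The calculation finds C2-O6 with a bond order of 0.39 at the transition state and O9-C1 with a bond order of 0.56. The two old double bonds appear as C2-N4 with a bond order of 1.44 and O6-C1 with a bond order of 1.37. The two forming bonds have made 46% of their change in bond order on average.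

Where between reactant and product does this place the structure? This is a central transition state.

Which partner gives electrons on the way there? Partner A has given up 0.26 e of charge at the transition state, and partner B has taken up 0.26 e of charge at the transition state. On the oxygen of partner A, the path leads from O9 with a charge of -0.49 e at the reactant end of the path to O9 with a charge of -0.38 e at the transition state. On the oxygen of partner B, it leads from O6 with a charge of -0.38 e at the reactant end of the path to O6 with a charge of -0.47 e at the transition state.

What does it cost to bend each partner into shape, and what comes back? For the energies from here on, energies are given in free energy (harmonic, 1 atm) at PBE0-D3(BJ)/def2-TZVP//B3LYP-D3(BJ)/def2-SVP in the gas phase, unless something else is named, and a barrier is counted from the complex of the two partners. The electronic distortion energy of partner A at B3LYP-D3(BJ)/def2-SVP in the gas phase, 20.5 kcal/mol, is larger than that of partner B, 16.6 kcal/mol. Set against that cost stands an electronic interaction energy of -46.7 kcal/mol between the two distorted partners at the transition state at B3LYP-D3(BJ)/def2-SVP in the gas phase.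

How high is the barrier, then? The calculation gives a barrier in free energy (harmonic, 1 atm) above the complex of the two partners at PBE0-D3(BJ)/def2-TZVP//B3LYP-D3(BJ)/def2-SVP in the gas phase that comes to 8.0 kcal/mol.

And where does the step end? The ring closes with a -10.1 kcal/mol reaction energy in free energy (harmonic, 1 atm) between the minima at the two ends of the path at PBE0-D3(BJ)/def2-TZVP//B3LYP-D3(BJ)/def2-SVP in the gas phase.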